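Question: for the cycloaddition `CS[c:7]1o[cH:1][cH:2][cH:8]1.N#C[C:3]#[C:9]C#N>>CS[C@@:7]12O[C@@H:1]([CH:2]=[CH:8]1)[C:9](C#N)=[C:3]2C#N`, how high is the barrier, how long are the two forming bonds at the transition state, and where along the path does that transition state lie?

The forecaster could see the drawn structures, the list of bonds that change, and the method and medium to be used; it could see no energy, no length and no bond order from the calculation. The structures themselves say this. Partner A is `CS[c:7]1[cH:8][cH:2][cH:1]o1`, which bears C1, C2, C7 and C8, and partner B is `N#C[C:3]#[C:9]C#N`, which bears C3 and C9. The five-membered ring of partner A holds one oxygen, and the methylthio group stands on C7, next to that oxygen. C1, on the other side of the oxygen, bears only a hydrogen. In partner B each of the two alkyne carbons carries a cyano group, so its two ends are alike. C7-C3 forms and C1-C9 forms. The reacting atoms make up a ring of six atoms at the transition state, and the oxygen becomes a bridge in the bicyclic product.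

From these structures the forecaster reasoned that the two cyano groups should make the alkyne a strong acceptor of electrons. It reasoned that the sulfur lone pair should push up the highest occupied orbital of the ring. The forecaster argued that the weight of that orbital would be greatest at the unsubstituted end C1, since the donor stands on C7. It therefore expected the bond at C1 to be the shorter of the two at the transition state, and it expected the bond at C7 to be the longer. The forecaster thought that such a pairing of partners should meet a low barrier, and that the methylthio group would bring it down further. With both new bonds expected to be long still, and the step expected to release energy, the forecaster judged that the transition state would be early.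

Now the calculation, beginning with geometry. The optimised saddle point has C7-C3 at 2.51 Å at the transition state. The forecast of 2.40 Å for C7-C3 came out 0.11 Å too short, which counts as a hit. The other new bond, at the carbon that bears only hydrogen, stands in the same structure as C1-C9 at 1.91 Å. For this second contact, the forecast of 2.15 Å for C1-C9 came out 0.24 Å too long. For scale, the finished bonds are C7-C3 at 1.58 Å at the product end of the path and C1-C9 at 1.56 Å.

How far have the bonds come in terms of electrons? A convention is needed here: the charges are IAO charges and the bond orders are of Wiberg's kind, in the IAO basis, at B3LYP-D3(BJ)/def2-SVP. In these terms C7-C3 has made 21% of its change in bond order at the transition state, and C1-C9 has made 54% of its change in bond order. On average the two forming bonds stand at 38% of their change in bond order. On the question of where the saddle point lies, the blind forecast that the transition state would be early holds: this is an early transition state.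

Charge moves between the two molecules as well: partner A has given up 0.36 e of charge at the transition state. The frontier orbitals give the direction a background, because the gap from the HOMO of partner A to the LUMO of partner B at B3LYP-D3(BJ)/def2-SVP, 2.6 eV, is smaller than the gap from the HOMO of partner B to the LUMO of partner A at B3LYP-D3(BJ)/def2-SVP, 8.8 eV.

What remains is the height of the climb. The convention for energies comes before any value: unless something else is named, an energy here is an electronic energy at ωB97X-D/def2-TZVP on geometries from B3LYP-D3(BJ)/def2-SVP in the gas phase, and a barrier is counted from the separated molecules. On the geometry method itself, the climb can be taken apart into its contributions: the 17.7 kcal/mol of electronic energy to distort partner A, the 18.1 kcal/mol of electronic energy to distort partner B and the electronic interaction energy of -26.0 kcal/mol between them add up to the barrier of 9.8 kcal/mol in electronic energy above the separated molecules at B3LYP-D3(BJ)/def2-SVP in the gas phase. The reaction as a whole comes with a -18.4 kcal/mol reaction energy in electronic energy between the separate, relaxed molecules of the two sides at ωB97X-D/def2-TZVP//B3LYP-D3(BJ)/def2-SVP in the gas phase. The answer to the opening question on height is a barrier of 15.4 kcal/mol in electronic energy above the separated molecules at ωB97X-D/def2-TZVP//B3LYP-D3(BJ)/def2-SVP in the gas phase. Against this value, the blind forecast of 12.0 kcal/mol for the barrier in electronic energy above the separated molecules at ωB97X-D/def2-TZVP//B3LYP-D3(BJ)/def2-SVP in the gas phase came out 3.4 kcal/mol too low.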